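Which bonds change in the step `[CH-:7]=[NH2+:2].CC(C[CH:8]=O)N(C)C>>CC(C[C:8](=O)[CH2:7][NH2:2])N(C)C`, and what barrier does it have? The new bonds to make are C7-C8 and C7-H8, the bond to break is C8-H8, and C7-N2 drops to a single bond. What is called its class here: steps of two public data sets, computed anew, whose bonds form, break and change in order between the same elements and in the same pattern as this one's.

One reactant holds two heavy atoms, C7 and N2, joined by a double bond as drawn. C7 carries one hydrogen and a formal negative charge, N2 carries two hydrogens and a formal positive charge, and the molecule is neutral overall. The other reactant is an aldehyde. Its carbonyl carbon, C8, bears the oxygen, H8 and a methylene group. That methylene group is bonded to a carbon that carries a methyl group and a dimethylamino group, which puts two carbons between C8 and the dimethylamino nitrogen. This nitrogen is a different atom from N2, and none of its bonds changes.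

Hydrogen H8 passes from C8 to C7, and C7 also bonds to C8, so both new bonds end at C7. At the saddle point, C7, C8 and H8 form a three-membered ring, and C7-N2 lies outside that ring. The product is an amino ketone with no formal charge: what is new is the carbon chain through C7-C8, with C8 now a ketone carbon and C7 a methylene carbon bearing H8 and a primary amine nitrogen, N2.

The geometries come from B3LYP-D3(BJ)/def2-SVP; the barriers, electronic energies in the gas phase, count from the separated molecules. This step's barrier reads 15.2 kcal/mol at M06-2X/def2-TZVP and 16.1 kcal/mol at ωB97M-V/def2-TZVP, a move by +0.9 kcal/mol. That move has a median of +1.0 kcal/mol in its class (48 steps computed alike) and runs from +0.1 kcal/mol to +1.9 kcal/mol in eight of ten: this step lies inside that span. In eight of ten or more of these steps the class's median, added to the barrier at M06-2X/def2-TZVP, gave the barrier at ωB97M-V/def2-TZVP to within 0.9 kcal/mol: on a next step of the class computed alike allow for that much. This step's own sum, 16.2 kcal/mol, misses its barrier at ωB97M-V/def2-TZVP by 0.1 kcal/mol: within the allowance; without the median added the miss is 0.9 kcal/mol; this step is one of the 48 steps counted.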